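In `[CH:9]#[N+:4][NH-:1].COB(OC)/[CH:5]=[CH:7]/C>>COB(OC)[C@@H:5]1[CH:9]=[N:4][NH:1][C@H:7]1C`, a dimethoxyboryl group sits on C5 and a methyl group on C7, while C9 and N1 each carry one hydrogen. As drawn, from left to right, this step is a 1,3-dipolar cycloaddition of a nitrile imine to an alkene. One molecule, `[CH:9]#[N+:4][NH-:1]`, is an open chain of three heavy atoms: C9, N4 and N1. C9 is a terminal carbon joined to N4 by a bond drawn triple. N4 sits in the middle of the chain, bears the formal positive charge and carries no hydrogen. N1 stands at the other end and bears the formal negative charge. The other molecule, `C/[CH:7]=[CH:5]/B(OC)OC`, is an alkene with the double bond C5-C7. Its boron atom is bonded directly to C5 and carries two methoxy groups. Each alkene carbon also bears one hydrogen. The ends of the chain pair with the alkene carbons: C9 with C5, and N1 with C7. C9-C5 forms, and N1-C7 forms. C5-C7 drops to a single bond. C9-N4 is drawn triple in the reactant and double in the product, and the formal charges on N4 and N1 are gone. At the saddle point the reacting atoms C9, N4, N1, C7 and C5 form a ring of five atoms. The product, `COB(OC)[C@@H:5]1[CH:9]=[N:4][NH:1][C@H:7]1C`, is a neutral ring of five atoms closed by the two new bonds: C5 now bears the boryl group and a hydrogen, C7 the methyl group and a hydrogen, and C9 a hydrogen and a double bond to N4, while N1 keeps its hydrogen. Both barriers are electronic energies in the gas phase, counted from the complex of the two partners, on geometries from B3LYP-D3(BJ)/def2-SVP. Counted from the separated molecules this step's barrier at B3LYP-D3(BJ)/def2-SVP is 1.5 kcal/mol: the two first bind to a complex 9.1 kcal/mol below them, and it is from that complex that the climb to the saddle point starts; so the barriers here count from it. One caution: in a basis of this size each partner borrows the other's basis functions once the two are close, which lowers the complex and the transition state by a few kcal/mol against the separated molecules (basis-set superposition). At B3LYP-D3(BJ)/def2-SVP this step's barrier is 10.6 kcal/mol, at ωB97M-V/def2-TZVP 11.7 kcal/mol: a move by +1.1 kcal/mol. Of its class 285 steps are computed alike: for them that move has a median of +1.8 kcal/mol, and eight of ten lie between +0.5 kcal/mol and +3.1 kcal/mol: this step lies inside that span. What to allow for on a next step of this class computed alike: 1.3 kcal/mol around the barrier at B3LYP-D3(BJ)/def2-SVP with the class's median added, as in eight of ten or more of these steps. For this step too the sum came within the allowance: 12.4 kcal/mol, 0.7 kcal/mol from its barrier at ωB97M-V/def2-TZVP; with nothing added the two barriers lie 1.1 kcal/mol apart; this step is one of the 285 steps counted.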